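Bonds to track in `CN[C:1](=[O:9])[CH2:6]C>>CN[C-:1]=[O+:9][CH2:6]C`: C6-O9 forms and C6-C1 breaks. The ethyl carbon C6 leaves the carbonyl carbon C1 and ends up on the carbonyl oxygen O9. The reactant `C[CH2:6][C:1](=[O:9])NC` is a neutral amide carrying an ethyl group on C1 and a methylamino group on the other side. The product `C[CH2:6][O+:9]=[C-:1]NC` is drawn with a negative formal charge on C1 and a positive one on O9, and C1 now has only two neighbours, the nitrogen and O9. The nitrogen and its methyl group keep their bonds throughout.

Shape of the saddle point: C1, O9 and C6 are the reacting atoms, and at the transition state they form a ring of three atoms. C6 slides across the C1-O9 link from one end to the other.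

Open questions for my later self. How high is the climb for a shift of a carbon group through such a ring? How much does that number move when the functional and the basis set are changed while the geometries stay as they were optimised? Which way does each change push it?

Convention for everything below: the level is B3LYP-D3(BJ)/def2-SVP in the gas phase and the energies are given in electronic energy, unless something else is named; a barrier is counted from the minimum at the reactant end of the path.

For the step at the geometry's own level, the calculation gives a barrier of 105.0 kcal/mol in electronic energy above the minimum at the reactant end of the path at B3LYP-D3(BJ)/def2-SVP in the gas phase. The product end comes with a reaction energy of 52.1 kcal/mol in electronic energy between the minima at the two ends of the path at B3LYP-D3(BJ)/def2-SVP in the gas phase.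

Next, the same functional and basis set with the dispersion correction taken off, as a single point. The calculation gives a barrier of 104.5 kcal/mol in electronic energy above the minimum at the reactant end of the path at B3LYP/def2-SVP//B3LYP-D3(BJ)/def2-SVP in the gas phase, along with a reaction energy of 51.3 kcal/mol in electronic energy between the minima at the two ends of the path at B3LYP/def2-SVP//B3LYP-D3(BJ)/def2-SVP in the gas phase. As for the shift, going from B3LYP-D3(BJ)/def2-SVP to B3LYP/def2-SVP//B3LYP-D3(BJ)/def2-SVP, in electronic energy in the gas phase, moves the barrier, counted from the minimum at the reactant end of the path, by 0.5 kcal/mol, which counts as about the same.

Then the other functional with the other basis set, again as single points. Here the calculation gives a barrier of 102.4 kcal/mol in electronic energy above the minimum at the reactant end of the path at ωB97M-V/def2-TZVP//B3LYP-D3(BJ)/def2-SVP in the gas phase. The two ends of the path are separated by a reaction energy of 49.4 kcal/mol in electronic energy between the minima at the two ends of the path at ωB97M-V/def2-TZVP//B3LYP-D3(BJ)/def2-SVP in the gas phase. As for the shift, going from B3LYP-D3(BJ)/def2-SVP to ωB97M-V/def2-TZVP//B3LYP-D3(BJ)/def2-SVP, in electronic energy in the gas phase, lowers the barrier, counted from the minimum at the reactant end of the path, by 2.6 kcal/mol.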